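The oxazol-2-yl member: `C=C/[CH:2]=[N+:4](/C)[O-:7].c1coc(C[C:5]#[CH:8])n1>>C=C[C@H:2]1[N:4](C)[O:7][C:5](Cc2ncco2)=[CH:8]1`. The fluoro member: `C=C/[CH:2]=[N+:4](/C)[O-:7].FC[C:5]#[CH:8]>>C=C[C@H:2]1[N:4](C)[O:7][C:5](CF)=[CH:8]1`. The two reactions drawn here belong to one class: read from left to right, each is a 1,3-dipolar cycloaddition of a nitrone to an alkyne.

Both members start from the same nitrone: carbon C2 is double-bonded to the positively charged nitrogen N4, which carries a methyl group and the negatively charged oxygen O7. C2 also carries a vinyl group and a hydrogen. The partner in each member is a terminal alkyne, with a hydrogen on C8 at the open end and a methylene carbon on C5 at the inner end. In both members two bonds form: C2-C8 and O7-C5. C2-N4 drops to a single bond and C8-C5 drops to a double bond. The one change sits on the methylene carbon. In the oxazol-2-yl member, that carbon carries a five-membered ring with one oxygen and one nitrogen, attached through the ring carbon between those two atoms. In the fluoro member, it carries a fluorine atom. Either group stands one atom away from C5, on a carbon that neither gains nor loses a bond. Each product is a five-membered ring of C2, N4, O7, C5 and C8, with a double bond between C5 and C8. The vinyl group stays on C2, the methyl group on N4, and the methylene carbon with its group on C5.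

For either member a barrier is the height above the separated molecules; two barriers that lie 1.0 kcal/mol or less apart count as too close to call; every barrier below is computed at B3LYP-D3(BJ)/def2-SVP in the gas phase; each structure is optimised at B3LYP-D3(BJ)/def2-SVP, and the harmonic frequencies are computed on it at the same level; for the free energies every molecule counts as an ideal gas at 1 atm and 298.15 K; two freely moving molecules have become one body at the saddle point, which trades translation and rotation for vibration, and the free energy counts this trade where the electronic energy does not. The oxazol-2-yl member's barrier stands at 9.5 kcal/mol and the fluoro member's at 8.0 kcal/mol in electronic energy; between the two lies a gap of 1.5 kcal/mol, the fluoro member being the lower. In free energy the barrier is 22.9 kcal/mol for the oxazol-2-yl member and 21.5 kcal/mol for the fluoro member: the fluoro member has the lower barrier, by 1.4 kcal/mol. The oxazol-2-yl member's barrier moves by +13.4 kcal/mol from electronic energy to free energy, the fluoro member's by +13.5 kcal/mol; the gap between the two, counted as the fluoro member's barrier less the oxazol-2-yl member's, changes from -1.5 kcal/mol to -1.4 kcal/mol, by 0.1 kcal/mol. With 332 pairs of 337 reactions of this class counted, the same change of the kind of energy moves a barrier by 13.5 kcal/mol in the median and a pair's gap by 0.4 kcal/mol, sizes without sign; eight of ten gaps move by 0.9 kcal/mol or less; counted over the 222 pairs whose gap is called in electronic energy: the same order in free energy in 196, the other order in none, too close to call in 26; the count takes in this pair too. For a further pair of this class, the gap in electronic energy stands for the gap in free energy, give or take 0.9 kcal/mol in eight cases of ten; a barrier by itself moves by 13.5 kcal/mol in the median, at least twice as far as a gap (0.4 kcal/mol); none of these numbers says how accurate the harmonic treatment is. For this pair the gap's move is 0.1 kcal/mol: within the 0.9 kcal/mol that covers eight cases of ten; the order of the two holds, with the fluoro member the lower in electronic energy as in free energy.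

How often such an estimate holds was counted on some computed cases of the class; for further cases it may hold less often.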